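On seeing the two structures, the forecaster pictured a single ring closure in which the three-atom unit of one molecule adds across the triple bond of the other. To fix names, partner A is `CC(=O)[C:6]#[N+:2][O-:1]`, which bears O1, N2 and C6, and partner B is `C[C:7]#[C:9]COC`, which bears C7 and C9. As drawn, C6-C7 forms and O1-C9 forms, and the product carries a five-membered ring made of O1, N2, C6, C7 and C9. The acetyl group stays on C6, the methyl group on C7 and the methoxymethyl group on C9.

The forecaster reasoned that the ring product should lie well below the starting materials in energy. From that it expected a transition state that comes early, with both new bonds still long. The forecaster thought that the acetyl group should draw electron density away from C6 and make it the electrophilic end. The alkyne was thought to be the partner that gives electron density to the other. The forecaster inferred that the carbon-carbon contact should be the shorter of the two at the saddle point, and that the carbon-oxygen contact should stay longer. As to the height of the climb, the forecaster argued that additions of this type should be easy in themselves, and it reasoned that an alkyne substituted at both ends would pay a penalty that the acetyl group would only partly offset.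

The geometry comes before any energy. In the optimised saddle point the reacting atoms form a ring of five atoms, and the carbon-carbon contact appears as C6-C7 at 2.27 Å at the transition state. The forecast of 2.20 Å for C6-C7 came out 0.07 Å too short, which counts as a hit. The same bond in the finished ring is found as C6-C7 at 1.44 Å at the product end of the path. The contact at the oxygen end of partner A is O1-C9 at 2.41 Å at the transition state. For this second distance, the forecast of 2.50 Å for O1-C9 came out 0.09 Å too long, which counts as a hit. At the far end of the path the calculation has O1-C9 at 1.36 Å at the product end of the path.

How far the electronic reorganisation has come at that geometry is a separate question, and it needs a convention: charges are IAO charges and bond orders are Wiberg bond orders in the IAO basis, at B3LYP-D3(BJ)/def2-SVP. By that count C6-C7 has made 21% of its change in bond order at the transition state, and O1-C9 has made 14% of its change in bond order. Within the alkyne the saddle point retains C7-C9 with a bond order of 2.54. The calculation also finds that on average the two forming bonds stand at 17% of their change in bond order. On the position of the saddle point along the path, the blind forecast that the transition state would be early holds: this is an early transition state.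

The energies remain. Their convention is stated once: unless something else is named, an energy here is an electronic energy at ωB97M-V/def2-TZVP on geometries from B3LYP-D3(BJ)/def2-SVP in the gas phase, and a barrier is counted from the complex of the two partners. Across the whole step the calculation gives a reaction energy of -83.5 kcal/mol in electronic energy between the minima at the two ends of the path at ωB97M-V/def2-TZVP//B3LYP-D3(BJ)/def2-SVP in the gas phase. The climb to the saddle point is a barrier in electronic energy above the complex of the two partners at ωB97M-V/def2-TZVP//B3LYP-D3(BJ)/def2-SVP in the gas phase that comes to 17.1 kcal/mol. Set against this value, the blind forecast of 14.0 kcal/mol for the barrier in electronic energy above the complex of the two partners at ωB97M-V/def2-TZVP//B3LYP-D3(BJ)/def2-SVP in the gas phase came out 3.1 kcal/mol too low.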